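Student: If this hydroxy compound hands two hydrogens to propene, where along the way does the top of the climb lie, and how high is it?

Tutor: Start with what is drawn. One partner is propene, `C[CH:3]=[CH2:6]`, in which C3 bears a methyl group and C6 is the unsubstituted methylene end. The other partner is `C[CH:7](N(O)O)[OH:1]`. Its carbon C7 carries four things: a methyl group, a nitrogen bearing two hydroxyl groups, the hydrogen H7, and the oxygen O1, which in turn carries H1. The products are `C[C:7](=[O:1])N(O)O` and `C[CH2:3][CH3:6]`. Reading one side against the other, C3-H7 forms and C6-H1 forms, while H7-C7 breaks and H1-O1 breaks. Meanwhile C7-O1 rises to a double bond, and C3-C6 drops to a single bond. At the transition state the reacting atoms form a ring of six atoms.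

Someone who saw only these structures made a forecast. The forecaster reasoned that taking a hydrogen off carbon and giving it to another carbon is costly, and that the plain alkene would offer no help. It therefore expected a high climb, though one that should stay below that of a bare hydrogenation of an alkene. The forecaster thought that the bond from C7 to its hydrogen was the weaker and more polarizable one, and that its loosening should build carbonyl character and let the oxygen release its hydrogen. From this it expected C3-H7 to change before H1-O1. The forecaster assumed that strong bonds in the products would pull the saddle toward the reactant side, but it guessed the saddle would be central all the same. It expected the delay between the two hydrogen motions to split the path into two stages through one saddle.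

Now walk along the path. Two conventions are needed for this: barriers are counted from the complex of the two partners; unless something else is named they are given in electronic energy, in the gas phase, at B3LYP-D3(BJ)/def2-SVP, and bond orders are Wiberg bond orders in the IAO basis. Look at where the two travelling hydrogens stand at a point on the way up: at 26% of the stretch of the path in which the bonds change the electronic energy at B3LYP-D3(BJ)/def2-SVP in the gas phase is 18.0 kcal/mol above the complex of the two partners, with C3-H7 at 1.68 Å (bond order 0.10), C6-H1 at 1.69 Å (0.12), H7-C7 at 1.11 Å (0.82), H1-O1 at 0.98 Å (0.74).

Next, look at the two hydrogens again at a point beside the top of the climb: at 49% of that stretch the energy is 30.8 kcal/mol, with C3-H7 at 1.45 Å (bond order 0.38), C6-H1 at 1.27 Å (0.55), H7-C7 at 1.26 Å (0.55), H1-O1 at 1.33 Å (0.35).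

As to the location of the top, the transition state lies at 47% of the stretch of the path in which the bonds change. The blind forecast that the transition state would be central holds: judged by how far the bond changes have come, the transition state is central.

What is the height of the climb? For the path itself the calculation gives a barrier of 31.0 kcal/mol in electronic energy above the complex of the two partners at B3LYP-D3(BJ)/def2-SVP in the gas phase. A second energy on the same geometries yields a barrier of 38.4 kcal/mol in electronic energy above the complex of the two partners at ωB97M-V/def2-TZVP//B3LYP-D3(BJ)/def2-SVP in the gas phase. Regarding that height, the blind forecast of 34.0 kcal/mol for the barrier in electronic energy above the complex of the two partners at B3LYP-D3(BJ)/def2-SVP in the gas phase came out 3.0 kcal/mol too high.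

Do the two hydrogens travel one after the other? On the sequence: the blind forecast that C3-H7 would change before H1-O1 along the path is one that the numbers lean against: beside the top of the climb they put H1-O1 ahead, though not by enough on every measure for a firm call. For the pair of bonds at H1, H1-O1 and C6-H1 are about equally far along at the transition state.

And for the overall form of the path, the blind forecast that the path would run in two stages does not hold: the path runs in one stage.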